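`[CH2:6]=[N+:3]=[N-:1].CO/[CH:7]=[CH:2]/[N+](=O)[O-]`

The bonds of this case change within a ring of five atoms: C6, N3 and N1 of the first partner, C7 and C2 of the second. The first partner is `[CH2:6]=[N+:3]=[N-:1]`, a chain of three heavy atoms with a methylene end at C6, a formally positive N3 in the middle and a formally negative N1 at the terminus. The second partner is `CO/[CH:7]=[CH:2]/[N+](=O)[O-]`, an alkene in which C7 bears the methoxy group and C2 bears the nitro group. The product `CO[C@@H:7]1[N:1]=[N:3][CH2:6][C@H:2]1[N+](=O)[O-]` is a five-membered ring that keeps both substituents on neighbouring carbons.

Reading the drawn structures side by side gives the bookkeeping. C6-C2 forms, joining the methylene carbon to the carbon that bears the nitro group. N1-C7 forms, joining the terminal nitrogen to the carbon that bears the methoxy group. C6-N3 drops to a single bond, and C2-C7 drops to a single bond as well. The two nitrogen atoms remain doubly bonded in the drawing of the product, and nothing further is said of them here.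

The drawings leave several matters open. Where along the path does the transition state lie? How far have the two new bonds come when it is reached? Does the change run in one stage or in several? How high is the barrier? Each of these is a matter for the calculation, and two conventions are needed to read it. On the bonds, by bond order is meant the Wiberg bond order in the IAO basis, by charge the IAO charge. On the energies, what follows is electronic energy at B3LYP-D3(BJ)/def2-SVP in the gas phase wherever nothing else is named, with each barrier counted from the complex of the two partners.

The path is followed from the reactant end, and the quantities to watch are the two contacts that close the ring. At the start, 3% into the stretch of the path in which the bonds change, the electronic energy at B3LYP-D3(BJ)/def2-SVP in the gas phase stands at 8.4 kcal/mol above the complex of the two partners; C6-C2 is 2.65 Å long (bond order 0.05), N1-C7 is 2.56 Å long (0.07).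

The next thing to look for is the position of the highest point. According to the computed path, the transition state comes at 41% of the stretch of the path in which the bonds change. A verdict on that position is also available: judged by how far the bond changes have come, the transition state is early. As for the two new bonds at that point, C6-C2 and N1-C7 are about equally far along at the transition state.

A second way to follow each new bond is to ask where it passes the midpoint of its own change. For the carbon-carbon contact, C6-C2 reaches half of its change at 49% of the stretch of the path in which the bonds change. For the nitrogen-carbon contact, N1-C7 reaches half of its change at 53% of that stretch. On the overall course, along the path the bonds change in one stage.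

The height of the saddle point can now be given. The optimised structures yield a 19.4 kcal/mol barrier in electronic energy above the complex of the two partners at B3LYP-D3(BJ)/def2-SVP in the gas phase. Single-point energies on the same geometries return a 20.3 kcal/mol barrier in electronic energy above the complex of the two partners at ωB97M-V/def2-TZVP//B3LYP-D3(BJ)/def2-SVP in the gas phase.

What remains is the product end, where the same two contacts are to be read once again, now as members of the closed ring. There, 97% into the stretch of the path in which the bonds change, the electronic energy at B3LYP-D3(BJ)/def2-SVP in the gas phase stands at 16.6 kcal/mol below the complex of the two partners; C6-C2 is 1.56 Å long (bond order 0.95), N1-C7 is 1.65 Å long (0.85).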